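A: What could the forecaster see? The two drawn structures, the list of changing bonds, the method and the medium. What could it not see? Any number from the saddle point or any energy.

B: Give me the structures, then.

A: The reactant is `C=[C:7]=[C:3](C)[N:2](C)[C:5](=O)O` and the product is `C=[C:7]([C:5](=O)O)/[C:3](C)=[N:2]/C`. In the reactant N2 carries a methyl group, the carboxyl carbon C5 and the carbon C3. C3 bears a methyl group and is doubly bonded to C7, the central carbon of the allene.

B: And between the two drawings?

A: C5-C7 forms and C5-N2 breaks. C3-N2 rises to a double bond, and C3-C7 drops to a single bond. The reacting atoms N2, C3, C7 and C5 form a ring of four atoms at the transition state.

B: How did the forecaster reason toward a barrier?

A: The forecaster reasoned that a compact four-membered arrangement of this kind would gain little stabilisation. It expected the nitrogen lone pair to push and the carbonyl group to pull, which should take something off the height.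

B: And the two distances?

A: The forecaster pictured the flat carboxyl carbon taking up electron density from the allene while it should release the nitrogen lone pair into the new imine. It thought that neither change would run ahead of the other at the saddle point. The forecaster expected the forming contact to be the longer of the two, with the breaking bond stretched only moderately from its reactant value.

B: Its guess on the look of the transition state?

A: The forecaster expected a central one.

The RGD1 data set reports no path followed from this saddle point at a DFT level; it assigned the saddle point to this reaction with a trained classifier. The saddle point and the energies are the set's: electronic energies at B3LYP-D3/TZVP in the gas phase, each side as the set optimised it. Ours, at B3LYP-D3(BJ)/def2-SVP on the set's geometries, are the bond orders (Wiberg, IAO basis) and the IAO charges.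

B: Geometry before energy, please. Where does the new carbon-carbon contact stand?

A: The optimised saddle point has a C5-C7 distance of 2.06 Å at the transition state. The forecast of 2.05 Å for C5-C7 is 0.01 Å shorter than the calculated value and counts as a hit.

B: Now the bond to nitrogen.

A: In the same structure we find a C5-N2 distance of 1.51 Å. On that length, the forecast of 1.95 Å for C5-N2 is 0.44 Å longer than the calculated value.

B: What do the bond orders add?

A: They show a bond order of 0.38 for C5-C7 and a bond order of 0.82 for C5-N2. The two bonds that only change order come with a bond order of 1.43 for C3-N2 and a bond order of 1.32 for C3-C7.

B: As shares of the whole change?

A: C5-C7 stands at 40% of its change in bond order, and C5-N2 stands at 27% of its change in bond order. On average the two forming and breaking bonds stand at 33% of their change in bond order.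

B: So to the position of the saddle point.

A: The blind forecast that the transition state would be central does not hold: the transition state is early.

B: The energies remain. What separates the two sides?

A: The calculation gives a reaction energy that comes to -7.0 kcal/mol. For the way back there is a reverse barrier of 51.3 kcal/mol above the product.

B: And forward?

A: The forward direction has a barrier above the reactant that comes to 44.3 kcal/mol. As for the height, the blind forecast of 33.0 kcal/mol for the barrier lies 11.3 kcal/mol under the calculated value.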